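Look at what you have on the board: `c1coc(/[CH:5]=[CH:3]/[CH:1]=[CH2:6])c1.O=C[C:4](Br)=[CH2:7]>>O=C[C@@:4]1(Br)[CH2:6][CH:1]=[CH:3][C@@H:5](c2ccco2)[CH2:7]1`. What sits on the reacting atoms? In the open chain, C5 carries a furan ring, and C6 at the other end is a plain methylene end. In the partner, C4 carries a bromine atom and a formyl group, and C7 is a methylene end. What has to change? C6-C4 forms and C5-C7 forms, and a ring of six atoms closes in the product. C1-C3 rises to a double bond, while C6-C1, C3-C5 and C4-C7 each drop to a single bond. As drawn, from left to right, this step is a Diels-Alder reaction.

The saddle point for this step is the endo one, s-cis at the formyl group, and it was optimised at B3LYP-D3(BJ)/def2-SVP in the gas phase, as were the minima on both sides. Two questions are open. How high is the barrier, and how far does the number differ from level to level?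

First the convention: unless something else is named, an energy here is an electronic energy at B3LYP-D3(BJ)/def2-SVP in the gas phase, and a barrier is counted from the separated molecules. Start where the geometries were found: the step has an 11.1 kcal/mol barrier at B3LYP-D3(BJ)/def2-SVP in the gas phase, in electronic energy, above the separated molecules. For the step as a whole, you get a reaction energy of -41.6 kcal/mol at B3LYP-D3(BJ)/def2-SVP in the gas phase, in electronic energy, between the separate, relaxed molecules of the two sides.

Now keep every structure as it stands. What comes out with B3LYP/6-31G(d)? You read off a 22.0 kcal/mol barrier at B3LYP/6-31G(d)//B3LYP-D3(BJ)/def2-SVP in the gas phase, in electronic energy, above the separated molecules. The whole step comes to a reaction energy of -29.5 kcal/mol at B3LYP/6-31G(d)//B3LYP-D3(BJ)/def2-SVP in the gas phase, in electronic energy, between the separate, relaxed molecules of the two sides. And the shift? In electronic energy in the gas phase, the change from B3LYP-D3(BJ)/def2-SVP to B3LYP/6-31G(d)//B3LYP-D3(BJ)/def2-SVP raises the barrier, counted from the separated molecules, by 10.9 kcal/mol.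

Next, take ωB97X-D/def2-SVP. Here the step has a 14.5 kcal/mol barrier at ωB97X-D/def2-SVP//B3LYP-D3(BJ)/def2-SVP in the gas phase, in electronic energy, above the separated molecules. For the whole step, you find a reaction energy of -50.2 kcal/mol at ωB97X-D/def2-SVP//B3LYP-D3(BJ)/def2-SVP in the gas phase, in electronic energy, between the separate, relaxed molecules of the two sides. What is the shift this time? In electronic energy in the gas phase, the change from B3LYP-D3(BJ)/def2-SVP to ωB97X-D/def2-SVP//B3LYP-D3(BJ)/def2-SVP raises the barrier, counted from the separated molecules, by 3.4 kcal/mol.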